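The bonds to make and break in `O=[C:4]=[CH:3]C(F)(F)F.C[C:2]1=[CH:6]C1>>C[C@:2]12C[C@H:6]1[C@@H:3](C(F)(F)F)[C:4]2=O` are four: C3-C6 forms, C4-C2 forms, C3-C4 drops to a single bond and C2-C6 drops to a single bond. Nothing is cut outright, so this is an addition: two molecules go in and one comes out. No hydrogen moves, and every atom of both starting materials appears in the product.

Start with what each molecule brings. The ketene `O=[C:4]=[CH:3]C(F)(F)F` has a chain of three heavy atoms, oxygen, C4 and C3, joined by two double bonds. C4 carries the oxygen and has no hydrogen. C3 carries one hydrogen and the trifluoromethyl group. The other molecule, `C[C:2]1=[CH:6]C1`, is a cyclopropene: a three-membered ring of C2, C6 and a methylene carbon, with the double bond between C2 and C6. C2 bears the methyl group and C6 bears one hydrogen.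

Now pair up the ends. C3 bonds to C6 and C4 bonds to C2, so the ring carbon with the methyl group ends up attached to the carbonyl carbon, and the ring carbon with the hydrogen ends up attached to the carbon with the trifluoromethyl group. The product, `C[C@:2]12C[C@H:6]1[C@@H:3](C(F)(F)F)[C:4]2=O`, has a four-membered ring of C2, C6, C3 and C4, and this ring shares the C2-C6 bond with the three-membered ring. C4 keeps its double bond to oxygen, so the product is a ketone with its carbonyl carbon in the four-membered ring. C2 now has four carbon neighbours: the methyl carbon, the methylene carbon, C6 and C4. The drawing marks three stereocentres, at C2, C6 and C3.

The practical question for this pair is the height of the barrier.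

No structure was relaxed in a solvent: each number there rests on single points at the gas-phase geometries and is set against the gas phase; energies are electronic, at B3LYP-D3(BJ)/def2-SVP, the barrier counted from the complex of the two partners; 0.5 kcal/mol or less counts as about the same. For this step, the calculation finds a barrier of 19.6 kcal/mol in the gas phase. With the conductor-like model, acetonitrile lowers the barrier by 5.5 kcal/mol; toluene lowers it by 2.8 kcal/mol. With SMD, acetonitrile lowers the barrier by 5.2 kcal/mol; toluene lowers it by 2.3 kcal/mol. Which of the two continuum models is used, the conductor-like one or SMD, moves the barrier by no more than 0.5 kcal/mol for either solvent. The charges are IAO charges. The labelled atoms are C2 and C6 of the cyclopropene and C3 and C4 of the ketene, where C3-C6 and C4-C2 form and C3-C4 and C2-C6 drop to single bonds. The labelled atoms bear 0.42 e less charge, whatever its sign, at the transition state than at the reactant end of the path. Take 100 steps computed alike whose labelled atoms bear over 0.10 e less charge, signs aside, at the transition state: acetonitrile in the conductor-like model lowers the barrier in 31 of them, leaves it about the same in 36 and raises it in 33; this step is among the 31 with the lower barrier; in SMD acetonitrile lowers this step's barrier.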